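`CO[C@]1(C)C[C@H:3]2[CH:6]=[CH:9][C@@H:2]1[C:1](=O)[O:4]2`

I start at the drawing. C2 carries the carbonyl carbon C1 and sits next to a quaternary carbon bearing a methoxy and a methyl group. C3 carries the ring oxygen O4 and sits next to a methylene. C6 and C9 are the alkene carbons between C3 and C2. The reaction as drawn is `CO[C@]1(C)C[C@H:3]2[CH:6]=[CH:9][C@@H:2]1[C:1](=O)[O:4]2>>O=[C:1]=[O:4].CO[C@]1(C)C[CH:3]=[CH:6][CH:9]=[CH:2]1`.

As drawn, from left to right, this step is a retro-Diels-Alder loss of carbon dioxide from the bicyclic adduct of a 2-pyrone and an alkene.

I read the changes across the arrow. Two bonds break: C2-C1 and C3-O4. C2-C9 rises to a double bond, and so does C6-C3. C9-C6 drops to a single bond. O4-C1 gains double-bond character. What stays behind is a six-membered carbocycle.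

Now the forecast. The forecaster reasoned that a rigid bicyclic reactant losing very stable carbon dioxide should face a barrier below that of an all-carbon frame of this type. The forecaster expected the electronic reaction energy to run clearly downhill. It reasoned that the conjugated diene, the opened skeleton and the carbon dioxide should pay for the two sigma bonds lost.

I need a convention before any number. What follows is electronic energy at ωB97M-V/def2-TZVP on geometries from B3LYP-D3(BJ)/def2-SVP in the gas phase, with each barrier counted from the reactant at its lowest located minimum, wherever nothing else is named.

How high is the climb? The calculation finds a 38.3 kcal/mol barrier at ωB97M-V/def2-TZVP//B3LYP-D3(BJ)/def2-SVP in the gas phase, in electronic energy, above the reactant at its lowest located minimum. The blind forecast of 32.0 kcal/mol for the barrier in electronic energy above the reactant at its lowest located minimum at ωB97M-V/def2-TZVP//B3LYP-D3(BJ)/def2-SVP in the gas phase lies 6.3 kcal/mol under the calculated value.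

I stay on this saddle point and change the kind of energy. Next in line stands a 35.7 kcal/mol barrier at ωB97M-V/def2-TZVP//B3LYP-D3(BJ)/def2-SVP in the gas phase, in electronic energy with zero-point energy, above the reactant at its lowest located minimum. For comparison, going from electronic energy to electronic energy with zero-point energy at B3LYP-D3(BJ)/def2-SVP in the gas phase lowers the barrier, counted from the reactant at its lowest located minimum, by 2.6 kcal/mol.

The enthalpy of activation is the heat content of the saddle point minus that of the reactant, with vibrations and thermal motion included. Here I write down a 36.0 kcal/mol barrier at ωB97M-V/def2-TZVP//B3LYP-D3(BJ)/def2-SVP in the gas phase, in enthalpy, above the reactant at its lowest located minimum. Beside it goes a second figure: going from electronic energy to enthalpy at B3LYP-D3(BJ)/def2-SVP in the gas phase lowers the barrier, counted from the reactant at its lowest located minimum, by 2.3 kcal/mol.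

Free energy comes now, and I note a 35.3 kcal/mol barrier at ωB97M-V/def2-TZVP//B3LYP-D3(BJ)/def2-SVP in the gas phase, in free energy (harmonic, 1 atm), above the reactant at its lowest located minimum. Its shift I take too: going from electronic energy to free energy (harmonic, 1 atm) at B3LYP-D3(BJ)/def2-SVP in the gas phase lowers the barrier, counted from the reactant at its lowest located minimum, by 3.0 kcal/mol. Treating the low modes after Grimme, I have a 35.3 kcal/mol barrier at ωB97M-V/def2-TZVP//B3LYP-D3(BJ)/def2-SVP in the gas phase, in free energy (low modes after Grimme, 1 atm), above the reactant at its lowest located minimum. The other standard state gives a 35.3 kcal/mol barrier at ωB97M-V/def2-TZVP//B3LYP-D3(BJ)/def2-SVP in the gas phase, in free energy (harmonic, 1 M), above the reactant at its lowest located minimum, and with the low modes treated as well I have a 35.3 kcal/mol barrier at ωB97M-V/def2-TZVP//B3LYP-D3(BJ)/def2-SVP in the gas phase, in free energy (low modes after Grimme, 1 M), above the reactant at its lowest located minimum.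

Same geometries, other levels. The barrier in electronic energy above the reactant at its lowest located minimum in the gas phase, always with the saddle point and the minima on both sides as optimised at B3LYP-D3(BJ)/def2-SVP, comes to 31.3 kcal/mol at B3LYP-D3(BJ)/def2-SVP, 40.6 kcal/mol at M06-2X/6-31G(d), 36.6 kcal/mol at PBE0-D3(BJ)/def2-SVP, 35.0 kcal/mol at PBE0-D3(BJ)/def2-TZVP and 38.3 kcal/mol at ωB97M-V/def2-TZVP. I take the shifts one at a time. First, with B3LYP-D3(BJ)/def2-SVP as the reference, M06-2X/6-31G(d)//B3LYP-D3(BJ)/def2-SVP gives a barrier, counted from the reactant at its lowest located minimum, that is 9.3 kcal/mol higher, in electronic energy in the gas phase. Second, with B3LYP-D3(BJ)/def2-SVP as the reference, PBE0-D3(BJ)/def2-SVP//B3LYP-D3(BJ)/def2-SVP gives a barrier, counted from the reactant at its lowest located minimum, that is 5.3 kcal/mol higher, in electronic energy in the gas phase. Third, with B3LYP-D3(BJ)/def2-SVP as the reference, PBE0-D3(BJ)/def2-TZVP//B3LYP-D3(BJ)/def2-SVP gives a barrier, counted from the reactant at its lowest located minimum, that is 3.7 kcal/mol higher, in electronic energy in the gas phase.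

Where does the step lead? The path ends with a -5.1 kcal/mol reaction energy at ωB97M-V/def2-TZVP//B3LYP-D3(BJ)/def2-SVP in the gas phase, in electronic energy, between the minima at the two ends of the path. The same path carries a -8.2 kcal/mol reaction energy at B3LYP-D3(BJ)/def2-SVP in the gas phase, in electronic energy, between the minima at the two ends of the path. I also note a -2.0 kcal/mol reaction energy at ωB97M-V/def2-TZVP//B3LYP-D3(BJ)/def2-SVP in the gas phase, in electronic energy, between the separate, relaxed molecules of the two sides. The blind forecast of -18.0 kcal/mol for the reaction energy in electronic energy between the separate, relaxed molecules of the two sides at ωB97M-V/def2-TZVP//B3LYP-D3(BJ)/def2-SVP in the gas phase lies 16.0 kcal/mol under the calculated value.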